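Which bonds have to be made and broken in `Br[C:5]([CH:8]=[CH2:1])=[CH2:3].CC(C)[CH:9]=[O:6]>>CC(C)[C@H:9]1[CH2:3][C:5](Br)=[CH:8][CH2:1][O:6]1`? You need C3-C9 and C1-O6, the two new bonds on the product side. As drawn, from left to right, this step is a hetero-Diels-Alder reaction of a diene with a heterodienophile.

What are you looking at on the left? The diene `[CH2:1]=[CH:8][C:5](=[CH2:3])Br` is a chain running C3, C5, C8, C1, with methylene ends at C3 and C1, bromine on C5 and a hydrogen on C8. Its partner, the aldehyde `CC(C)[CH:9]=[O:6]`, has C9 double-bonded to O6, and C9 carries an isopropyl group and a hydrogen.

And on the right? The product `CC(C)[C@H:9]1[CH2:3][C:5](Br)=[CH:8][CH2:1][O:6]1` is a single molecule with a six-membered ring, in the order O6, C9, C3, C5, C8, C1, with one oxygen among its ring atoms. The isopropyl group stands on C9, which is drawn as a stereocentre with one defined configuration.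

What is gone? No pair of atoms comes apart. C3-C5, C8-C1 and C9-O6 each drop to a single bond, while C5-C8 rises to a double bond, and you find the bromine on that ring double bond.

The comparison is of electronic energies in the gas phase; each reaction energy is taken between the separate, relaxed molecules of the two sides; both levels are run on one set of geometries, from B3LYP-D3(BJ)/def2-SVP. For this step the calculation gives a reaction energy of -21.6 kcal/mol at B3LYP/def2-SVP and of -27.8 kcal/mol at B3LYP-D3(BJ)/def2-SVP, a shift of -6.2 kcal/mol. In this class, with 648 steps counted, shifts run from -8.3 kcal/mol to -5.1 kcal/mol in eight cases of ten, with a median of -6.7 kcal/mol; among those counted, this step lies inside that span. Given a further step of the class, take 6.7 kcal/mol off its reaction energy at B3LYP/def2-SVP to estimate the one at B3LYP-D3(BJ)/def2-SVP, with a margin of 1.6 kcal/mol, that span's farthest reach from its median; the margin is on the shift between the two levels alone, not on how accurate either level is. Applied to this step, the rule turns -21.6 kcal/mol into -28.3 kcal/mol (less 6.7 kcal/mol); the value computed at B3LYP-D3(BJ)/def2-SVP is -27.8 kcal/mol; the two values lie 0.5 kcal/mol apart, inside the margin.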